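The bonds to be made in `CCOC(=O)/[CH:5]=[CH:1]/c1cccc(OC)c1OCc1nc(C)c(C)nc1C.o1[cH:6][cH:4][cH:3][cH:9]1>>CCOC(=O)[C@@H:5]1[C@@H:1](c2cccc(OC)c2OCc2nc(C)c(C)nc2C)[C@H:6]2O[C@@H:9]1[CH:3]=[CH:4]2` are C1-C6 and C5-C9, and no connection between atoms is lost between the two sides. The other changes are changes of bond type. C5-C1 falls to a single bond. In the furan, drawn with localised double bonds, C6-C4 turns into a single bond, C3-C9 drops to a single bond, and C4-C3 becomes a double bond. In kind, the step is a Diels-Alder reaction.

The groups around the reacting atoms come next. C5 carries the ethyl ester group. C1 carries a benzene ring; the ring position next to the point of attachment bears an oxygen, linked through a methylene group to a trimethylpyrazine ring, and the position beyond it bears a methoxy group. The furan is a five-membered ring with one oxygen and no substituents. C6 and C9 are the carbons bonded to that oxygen, and C4 and C3 lie between them. Each new bond therefore joins one end of the substrate's double bond to a carbon next to oxygen. In the product the furan oxygen bridges C6 and C9, and C3 and C4 are joined by a double bond. OrbMol v2 (a neural network potential) yielded both geometries and energies. The potential approximates ωB97M-V with def2-TZVPD. Energies and geometries both include a correction from a small network taught on related steps at the potential's target DFT level.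

The ends of the substrate's double bond carry different groups. Are C1-C6 and C5-C9 equally long at the transition state? In the calculation, C1-C6 in the transition state, 2.06 Å, is shorter than C5-C9, 2.11 Å. The finished bonds stand at a C1-C6 distance of 1.57 Å at the product end of the path and a C5-C9 distance of 1.56 Å in the path's last minimum.

GFN2-xTB supplied both the charges and the Wiberg bond orders. How far have the new bonds formed at the transition state? The optimised structure has a C1-C6 bond order of 0.41 in the transition state and a C5-C9 bond order of 0.36. The substrate's double bond appears as a C5-C1 bond order of 1.38. The furan ring shows a C6-C4 bond order of 1.29, a C4-C3 bond order of 1.57 and a C3-C9 bond order of 1.29.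

Does charge pass between the partners, and in which direction? Here the furan has given up electron density at the saddle point, and the substrate has taken up electron density at the transition state.

What remains is the energy. Barriers are counted from the two partners' complex, in gas-phase electronic energy. How high is the step? The computation shows a 25.9 kcal/mol barrier. And where does the step end? The two sides are separated by a reaction energy of -3.1 kcal/mol, from one end of the path to the other. The start is one located arrangement of the partners, in one conformer, which need not be the lowest. The carbonyl group on the alkene lies under the diene (endo), and the other approach is not told here.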